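In the reaction `c1(CO[C@@H](c2n(C)cnc2)c2ccc(C#N)cc2)c([c:4]c(nc1)OC[CH:5]=[CH2:6])-c1cc(ccc1)Cl>>c1cc(cc(-c2[c:4]3c(OC[C@H:5]3[CH2:6])ncc2CO[C@H](c2ccc(cc2)C#N)c2n(C)cnc2)c1)Cl`, the radical carbon C4 of the pyridine ring stands between the ring carbon that bears the allyloxy chain and the ring carbon that bears the chlorophenyl group. C5 is the inner alkene carbon of that chain, joined to the ether oxygen through one methylene group, and C6 is the terminal methylene carbon. The bond C5-C4 forms, C6-C5 drops to a single bond, and the product carries its unpaired electron on C6. As drawn, the step is a five-membered ring closure by an aryl radical on an allyl group.

The forecaster reasoned that an aryl sigma radical should be very reactive. It thought that an orbital with substantial s character and no delocalisation to lose would make it so. The forecaster expected a strongly exothermic step, since a strong carbon-carbon sigma bond would replace an alkene pi bond. It judged that the neighbouring chlorophenyl group should not hinder the approach much. A low electronic barrier would then be expected, with the frozen allyl rotors adding to it in free energy. The forecaster reasoned that an early transition state should leave the forming bond long.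

How far apart are the two reacting carbons at the transition state? The optimised structure shows C5-C4 at 2.30 Å at the saddle and C6-C5 measuring 1.34 Å at the saddle point. The forecast of 2.30 Å for C5-C4 turned out right to the printed digit. The two minima on either side show C6-C5 of length 1.32 Å at the path's reactant end and C6-C5 measuring 1.48 Å at the product end, and the new bond appears as C5-C4 measuring 1.52 Å at the path's end.

How high is the step? For the energies, barriers start from the minimum at the start of the path, as gas-phase free energy (low modes after Grimme, at 298 K and 1 atm). The source of coordinates and energies is a neural network potential named OrbMol v2. The calculation arrives at a 2.1 kcal/mol barrier. The blind forecast of 6.5 kcal/mol for the barrier proved 4.4 kcal/mol too high. The overall balance of the step is a -32.4 kcal/mol reaction energy between the path's two minima. One starting conformer lies behind the barrier. The potential approximates ωB97M-V with def2-TZVPD.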